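Which bonds have to be made and broken in `C=C[C:7](C(=O)OC)=[N+:3]=[N-:1].N#CC[C:4]#[CH:8]>>C=C[C@@:7]1(C(=O)OC)[N:3]=[N:1][CH:8]=[C:4]1CC#N`, and what can be said of the barrier of this step?

Two bonds have to be made, C7-C4 and N1-C8.

As drawn, from left to right, this step is a 1,3-dipolar cycloaddition of a diazo compound to an alkyne.

Start with the diazo compound. Its C7 carries the two diazo nitrogens, N3 bound to C7 and N1 at the end of the chain, and it also bears a vinyl group and a methyl ester group. N3 has a formal positive charge and N1 a formal negative charge. The other partner is a terminal alkyne: C8 bears the hydrogen, and C4 bears a methylene group that carries the cyano group. Nothing has to be broken outright: C7-N3 drops to a single bond, and C4-C8, a triple bond in the alkyne, is a double bond in the product. In the product both formal charges are gone, and C7, N3, N1, C8 and C4 make up a five-membered ring.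

No structure was relaxed in a solvent model: each such model acts on the gas-phase geometries as they are; a barrier is counted from the separated molecules; barriers are told in electronic energy, at B3LYP-D3(BJ)/def2-SVP. This step's barrier stands at 16.5 kcal/mol in a conductor-like polarizable continuum model of acetonitrile and at 16.3 kcal/mol in the SMD (solvation model based on density) continuum model of acetonitrile, a shift of -0.2 kcal/mol with the change of model. Taking the 520 counted steps of the class together, eight of ten shifts lie from -1.3 kcal/mol to -0.2 kcal/mol, around a median of -0.8 kcal/mol; this step belongs to those counted and lies at the upper edge of that span. For a further step that belongs to this class, its barrier in the conductor-like model of acetonitrile less 0.8 kcal/mol stands for the one in the SMD model of acetonitrile, in most cases within 0.6 kcal/mol, the farthest that the span runs from its median; the margin takes up the spread of the shift: how near a continuum model comes to a real solvent is another matter; with 0.6 kcal/mol of margin on 0.8 kcal/mol, eight cases of ten share the sign of the shift, while its size runs from -1.3 kcal/mol to -0.2 kcal/mol. Worked through for this step, 16.5 kcal/mol less 0.8 kcal/mol equals 15.7 kcal/mol; the calculation in the SMD model of acetonitrile gives 16.3 kcal/mol; the two lie 0.6 kcal/mol apart, inside the margin; the barrier in the conductor-like model of acetonitrile, left as it is, lies 0.2 kcal/mol from the value computed in the SMD model of acetonitrile: nearer than the rule's estimate.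

How often such an estimate holds was counted on some computed cases of the class; for further cases it may hold less often.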